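Let us put the two structures side by side on the board. On the left we have `CN([N:7]=[O:9])[O:5][C:1](N)=O`, on the right `CN([N+:7](=[O:9])[C:1](N)=O)[O-:5]`. The reactant carries a central nitrogen with three neighbours: a methyl group, the nitroso nitrogen N7 with its oxygen O9, and the oxygen O5. O5 in turn holds the carbamoyl carbon C1, which bears its own oxygen and an amino group.

Now we read off what moves. In the product C1 sits on N7. The bond C1-N7 forms. The bond C1-O5 breaks. The carbamoyl group migrates as one unit from O5 across the central nitrogen to N7. As drawn, O5 ends with a formal negative charge and N7 with a formal positive one, while N7 keeps its double bond to O9 in both drawings.

Which atoms are tied into the migration? C1, O5, the central nitrogen and N7. In the transition state the reacting atoms close a ring of four atoms. Where along the path does that ring lie? In the calculation, the saddle point is central.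

How high is the climb through such a ring? One convention before we quote an energy: barriers are counted from the minimum at the reactant end of the path; unless something else is named they are given in electronic energy, in the gas phase, at ωB97M-V/def2-TZVP//B3LYP-D3(BJ)/def2-SVP. For this migration the calculation finds a barrier of 41.4 kcal/mol in electronic energy above the minimum at the reactant end of the path at ωB97M-V/def2-TZVP//B3LYP-D3(BJ)/def2-SVP in the gas phase. And where does the charge-separated product come to rest? The two ends of the path are separated by a reaction energy of 23.1 kcal/mol in electronic energy between the minima at the two ends of the path at ωB97M-V/def2-TZVP//B3LYP-D3(BJ)/def2-SVP in the gas phase.

What could we have said with nothing but relatives of this reaction to hand? For that we need a class.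

The members of the class share this much: C1-N7 forms, C1-O5 breaks, and N7-O9 changes its bond order, from one reactant molecule, in the RGD1 data set, computed anew at B3LYP-D3(BJ)/def2-SVP. Nothing else is shared by rule. The numbers of the class are counted over the 32 reactions of this class from the RGD1 data set that we have computed anew, each with a path of our own that joins its two ends.

Our anchor is a median barrier of the class of 52.5 kcal/mol in electronic energy above the minimum at the reactant end of the path. The spread around it runs between a 10th-percentile barrier of the class of 42.2 kcal/mol and a 90th-percentile barrier of the class of 74.7 kcal/mol.

How does the card do for our own case? Here the class card's estimate of 52.6 kcal/mol for the barrier in electronic energy above the minimum at the reactant end of the path at ωB97M-V/def2-TZVP//B3LYP-D3(BJ)/def2-SVP in the gas phase, made without this reaction, came out 11.2 kcal/mol too high. As a yardstick for such estimates we have a mean absolute error of 7.2 kcal/mol for the card's own estimate of the barrier in electronic energy (the median of the other members), each member left out in turn.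

We turn to the geometry of the ring, and we begin with the breaking bond. Across the class we find a median C1-O5 length of 1.76 Å at the transition states of the class, between a 10th-percentile C1-O5 length of 1.65 Å and a 90th-percentile C1-O5 length of 2.04 Å. For that bond in our reaction, the class card's estimate of 1.71 Å for C1-O5 at the transition state, made without this reaction, came out 0.23 Å too short. For the forming bond, the class card's estimate of 1.61 Å for C1-N7 at the transition state, made without this reaction, came out 0.31 Å too short. The optimised saddle point of our reaction has C1-N7 at 1.92 Å and C1-O5 at 1.94 Å at the transition state.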